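At the reactant end of the path stands `C[C:1](C)([CH:9]=O)[C@@H:3](O)[CH2:2]O`, an open chain with a quaternary carbon at its centre. C1 carries two methyl groups, the formyl carbon C9 and the carbon C3. C3 is a stereocentre as drawn and bears a hydroxyl group, one hydrogen and the hydroxymethyl carbon C2. C9 and C2 are separated by C1 and C3, and in this structure they share no bond.

The reaction as drawn is `C[C:1](C)([CH:9]=O)[C@@H:3](O)[CH2:2]O>>C[C:1](C)=[CH:3]O.O=[CH:9][CH2:2]O`. One molecule goes in and two come out: `C[C:1](C)=[CH:3]O`, an enol in which C1 and C3 are joined by a double bond, and `O=[CH:9][CH2:2]O`, in which C9 is bonded to C2. Reading the two sides against each other gives the list of changes. C2-C9 forms, C1-C9 breaks, C3-C2 breaks, and C1-C3 rises to a double bond. The formyl group has therefore moved from C1 to C2, and the fragment holding C2 has parted from C3. The hydrogens stay on their carbons, the hydroxyl groups stay where they are and the carbonyl oxygen stays on C9, so the change is confined to the four carbons C1, C3, C2 and C9. At the transition state these reacting atoms form a ring of four atoms.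

Three matters are open. Where along the path does the transition state lie? How high does it stand? Do the bonds change together or one after the other?

Two conventions apply to the numbers that answer them. What follows is electronic energy at B3LYP-D3(BJ)/def2-SVP in the gas phase wherever nothing else is named, with each barrier counted from the minimum at the reactant end of the path. Bond orders are Wiberg bond orders in the IAO basis and charges are IAO charges.

Along the climb the atoms to watch are the pair C2 and C9, which end up bonded, and the pairs C1 and C9 and C3 and C2, which end up apart. 25% into the stretch of the path in which the bonds change, the electronic energy at B3LYP-D3(BJ)/def2-SVP in the gas phase stands at 56.0 kcal/mol above the minimum at the reactant end of the path; C2-C9 is 2.26 Å long (bond order 0.14), C1-C9 is 1.54 Å long (0.90), C3-C2 is 2.12 Å long (0.64).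

The next place to look is the top of the climb. The transition state comes at 51% of the stretch of the path in which the bonds change, and judged by how far the bond changes have come, the transition state is central. The climb to this saddle point comes out as a 71.6 kcal/mol barrier in electronic energy above the minimum at the reactant end of the path at B3LYP-D3(BJ)/def2-SVP in the gas phase, and beside it stands a 75.4 kcal/mol barrier in electronic energy above the minimum at the reactant end of the path at ωB97M-V/def2-TZVP//B3LYP-D3(BJ)/def2-SVP in the gas phase.

With the saddle point located, the bonds of the ring can be compared there. Which of them have come further? At the transition state, C2-C9 is further along than C1-C9, and at the transition state, C3-C2 is further along than C1-C9.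

What, then, is the sequence over the whole stretch? Along the path the bonds change in one stage. Along the path C1-C9 lags behind C2-C9, and along the path C1-C9 lags behind C3-C2. Each bond also has its own midpoint on the stretch: C3-C2 reaches half of its change at 36% of the stretch of the path in which the bonds change, C2-C9 reaches half of its change at 50% of that stretch, and C1-C9 reaches half of its change at 67% of that stretch.

What is left of the link between C1 and C9 toward the far side of the stretch, and where does the energy stand there? 97% into the stretch of the path in which the bonds change, the electronic energy at B3LYP-D3(BJ)/def2-SVP in the gas phase stands at 31.2 kcal/mol above the minimum at the reactant end of the path; C2-C9 is 1.56 Å long (bond order 0.94), C1-C9 is 2.25 Å long (0.15), C3-C2 is 2.64 Å long (0.01). The point at 97% of that stretch is not the path's end: its energy stands 22.8 kcal/mol above the minimum at the product end of the path. The step as a whole comes with an 8.4 kcal/mol reaction energy in electronic energy between the minima at the two ends of the path at B3LYP-D3(BJ)/def2-SVP in the gas phase.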